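Which way round does methyl azide add across this substituted cyclopentene, and what barrier does each orientation have?

Good question; let us begin with the drawings. The azide is `C[N:8]=[N+:2]=[N-:1]`. Its N8 carries the methyl group, N2 stands in the middle of the chain, and N1 at the far end carries nothing at all. The alkene is `CC(C)[C:6]1=[CH:5]CCC1`. Its double bond joins C5 and C6, both members of a five-membered ring. C6 carries the isopropyl group and a ring methylene, whereas C5 carries a hydrogen and a ring methylene.

Either end of the azide can reach either end of the alkene, and that gives a fork. One branch is the isopropyl-bearing carbon at terminal nitrogen path, `C[N:8]=[N+:2]=[N-:1].CC(C)[C:6]1=[CH:5]CCC1>>CC(C)[C@@:6]12CCC[C@@H:5]1[N:8](C)[N:2]=[N:1]2`. There N8-C5 and N1-C6 form. The other branch is the isopropyl-bearing carbon at substituted nitrogen path, `C[N:8]=[N+:2]=[N-:1].CC(C)[C:6]1=[CH:5]CCC1>>CC(C)[C@@:6]12CCC[C@@H:5]1[N:1]=[N:2][N:8]2C`. There N8-C6 and N1-C5 form. The same five atoms close a new ring either way, C5-C6 and N2-N8 drop to single bonds, and only the placing of the methyl-bearing nitrogen differs.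

What might one guess from the drawings alone? The forecaster reasoned that the alkyl groups on C6 would push electron density onto C5. It reasoned that the alkene would supply the filled orbital and the azide the empty one. The forecaster mistakenly thought that the empty azide orbital would be largest at N8, when it is in fact larger at the unsubstituted end, N1. That mistaken premise would pair N8 with C5 and N1 with C6. The forecaster argued that a bond from N8 to C6 would force the methyl and isopropyl groups together. The forecaster expected that the isopropyl-bearing carbon at terminal nitrogen path would have the lower barrier, and it guessed a definite size for the gap.

Here the level is ωB97M-V/def2-TZVP//B3LYP-D3(BJ)/def2-SVP in the gas phase, energies are told in electronic energy and a barrier is measured from the separated molecules, save where something else is named. On the two barriers, the blind forecast that the isopropyl-bearing carbon at terminal nitrogen path would have the lower barrier does not hold: the barrier in electronic energy above the separated molecules at ωB97M-V/def2-TZVP//B3LYP-D3(BJ)/def2-SVP in the gas phase on the isopropyl-bearing carbon at substituted nitrogen path, 18.3 kcal/mol, is lower than that on the isopropyl-bearing carbon at terminal nitrogen path, 19.8 kcal/mol. The blind forecast of 2.5 kcal/mol for the gap by which the isopropyl-bearing carbon at terminal nitrogen path would lie below the other, both barriers taken in electronic energy above the separated molecules at ωB97M-V/def2-TZVP//B3LYP-D3(BJ)/def2-SVP in the gas phase, came out 4.0 kcal/mol too large.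

With both barriers named, let us walk along each path to its saddle point. At the transition state of either path the reacting atoms form a ring of five atoms. To follow the new bonds we need a scale: the bond orders are of Wiberg's kind, in the IAO basis, at B3LYP-D3(BJ)/def2-SVP. Begin with the orientation that places N8 on C5: N8-C5 has covered 31% of the way to its product bond order at the transition state of the isopropyl-bearing carbon at terminal nitrogen path, and N1-C6 has covered 33% of the way to its product bond order. Now the orientation that places N8 on C6: N8-C6 has covered 29% of the way to its product bond order at the transition state of the isopropyl-bearing carbon at substituted nitrogen path, and N1-C5 has covered 36% of the way to its product bond order.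

Now put the two paths next to each other. The isopropyl-bearing carbon at substituted nitrogen path is favoured over the isopropyl-bearing carbon at terminal nitrogen path, of the paths computed. As for the size of the gap, the barrier in electronic energy above the separated molecules at ωB97M-V/def2-TZVP//B3LYP-D3(BJ)/def2-SVP in the gas phase of the isopropyl-bearing carbon at terminal nitrogen path lies 1.5 kcal/mol above that of the isopropyl-bearing carbon at substituted nitrogen path.

What sets the two saddle points apart? Look at the overall progress of bond making. The mean share of their change in bond order that the two forming bonds have made at the transition state of the isopropyl-bearing carbon at substituted nitrogen path, 33%, and that at the transition state of the isopropyl-bearing carbon at terminal nitrogen path, 32%, are about the same. Next ask how evenly the two new bonds grow. On that question, the synchronicity at the transition state of the isopropyl-bearing carbon at substituted nitrogen path, 0.90, is smaller than that at the transition state of the isopropyl-bearing carbon at terminal nitrogen path, 0.97. And where along the path do the saddle points stand? The transition state is early in both paths.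

Then look past the saddle points to the two ring compounds drawn above. For these products, the reaction energy in electronic energy between the separate, relaxed molecules of the two sides at ωB97M-V/def2-TZVP//B3LYP-D3(BJ)/def2-SVP in the gas phase on the isopropyl-bearing carbon at substituted nitrogen path, -33.6 kcal/mol, is higher than that on the isopropyl-bearing carbon at terminal nitrogen path, -35.5 kcal/mol. Last of all, you can set the gap above beside the two barriers at the geometry's own level: the barrier in electronic energy above the separated molecules at B3LYP-D3(BJ)/def2-SVP in the gas phase on the isopropyl-bearing carbon at terminal nitrogen path, 13.3 kcal/mol, is higher than that on the isopropyl-bearing carbon at substituted nitrogen path, 11.9 kcal/mol.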